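Start with what hangs on the reacting atoms in `O/[CH:3]=[CH:8]/C=C\[CH:5]=[O:1]`. C3 carries a hydroxyl group and is drawn with a double bond to C8. C8 is joined on its other side to an inner alkene of two carbons, and that alkene ends at C5, the aldehyde carbon, which is drawn with a double bond to O1. The chain is an enol at one end and an aldehyde at the other, with one alkene in between. In the product `O[CH:3]1[O:1][CH:5]2C=C[CH:8]21` two bonds are new. C5-C8 forms, and with the two inner carbons it makes a ring of four carbons that keeps one double bond. C3-O1 forms, and a second ring of four results, made of three carbons and one oxygen, fused to the carbon ring. C3-C8 drops to a single bond, and C5-O1 drops to a single bond as well. The hydroxyl group stays on C3, which now bears two oxygens.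

What would one expect from these drawings alone? The forecaster reasoned that the contact between the two chain ends, C3 and O1, should be attractive and should develop first. It thought that C5-C8, a link between inner positions, could close only once the chain was already tied through the other contact. The forecaster pictured a single saddle point with no minimum behind it, and it expected the two closures to come as two stages of one path. The forecaster argued that the bicyclic product should be costly to build, so the saddle point should lie toward the product side. The forecaster judged that lost conjugation and the closing of small rings should make the climb a hard one.

Now the computed path, walked from the reactant end. Two conventions come in here: unless something else is named, an energy here is an electronic energy at B3LYP-D3(BJ)/def2-SVP in the gas phase, and a barrier is counted from the minimum at the reactant end of the path, and the bond orders are of Wiberg's kind, in the IAO basis. The thing to watch on the way up is the pair of gaps across the ring of four reacting atoms: at 23% of the stretch of the path in which the bonds change the electronic energy at B3LYP-D3(BJ)/def2-SVP in the gas phase is 74.2 kcal/mol above the minimum at the reactant end of the path, with C5-C8 at 1.95 Å (bond order 0.34), C3-O1 at 2.06 Å (0.15). As to the location of the top, the transition state comes at 35% of the stretch of the path in which the bonds change. There C5-C8 is further along than C3-O1 at the transition state. The height of that top comes out as a barrier of 77.4 kcal/mol in electronic energy above the minimum at the reactant end of the path at B3LYP-D3(BJ)/def2-SVP in the gas phase. On the same geometries the second method returns a barrier of 67.2 kcal/mol in electronic energy above the minimum at the reactant end of the path at ωB97M-V/def2-TZVP//B3LYP-D3(BJ)/def2-SVP in the gas phase. On the matter of height, the blind forecast of 50.0 kcal/mol for the barrier in electronic energy above the minimum at the reactant end of the path at B3LYP-D3(BJ)/def2-SVP in the gas phase was 27.4 kcal/mol too low. The blind forecast that the transition state would be late does not hold: judged by how far the bond changes have come, the transition state is central.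

Beyond the top, look at the same two contacts again on the product side: at 73% of the stretch of the path in which the bonds change the electronic energy at B3LYP-D3(BJ)/def2-SVP in the gas phase is 59.0 kcal/mol above the minimum at the reactant end of the path, with C5-C8 at 1.67 Å (bond order 0.88), C3-O1 at 1.73 Å (0.72). How far along does each new bond reach its midpoint? In the calculation C5-C8 is half changed at 32% of the stretch of the path in which the bonds change, and C3-O1 is half changed at 48% of that stretch. Concerning the sequence, the blind forecast that C3-O1 would change before C5-C8 along the path has the numbers leaning against it: they put C5-C8 ahead, though not by enough on every measure for a firm call. For the form of the path as a whole, the forecast that the path would run in two stages does not hold: the path runs in one stage.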